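`C1CC1[N+:5](=[CH2:4])[O-:8].FC(F)(F)[C:9]#[C:1]C(F)(F)F`

Which of C4-C9, O8-C1, C4-N5, C9-C1 and N5-O8 have to be made and which broken in `C1CC1[N+:5](=[CH2:4])[O-:8].FC(F)(F)[C:9]#[C:1]C(F)(F)F>>FC(F)(F)[C:9]1=[C:1](C(F)(F)F)[O:8][N:5](C2CC2)[CH2:4]1`? Two bonds form, C4-C9 and O8-C1, and no bond is drawn as breaking outright. C4-N5 drops to a single bond and C9-C1 drops to a double bond, in the same step. N5-O8 is drawn as a single bond on both sides.

What are the two reactants as drawn? In `[CH2:4]=[N+:5]([O-:8])C1CC1`, a nitrone, C4 is a methylene end double-bonded to N5. N5 carries the formal plus charge and a cyclopropyl group, and O8, bound to N5, carries the formal minus charge. In `FC(F)(F)[C:9]#[C:1]C(F)(F)F`, C9 and C1 are joined by a triple bond, and each carries one trifluoromethyl group.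

Which atom goes to which? The nitrone offers its two ends, C4 and O8, with N5 between them, and the alkyne offers C9 and C1. C4 takes C9, and O8 takes C1. Both alkyne carbons bear the same group, so exchanging C1 and C9 leads to the same product.

What does the product look like? `FC(F)(F)[C:9]1=[C:1](C(F)(F)F)[O:8][N:5](C2CC2)[CH2:4]1` holds a five-membered ring, running N5, O8, C1, C9, C4 and back to N5. The formal charges are gone: N5 is neutral, with three single bonds, to O8, to C4 and to the cyclopropyl group. O8 has two single bonds, to N5 and to C1. C1 and C9 share a double bond, and each still bears its trifluoromethyl group. C4 is now a ring methylene bound to N5 and C9.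

What happens to the substituents? None of the bonds in the cyclopropyl group changes, and the same goes for both trifluoromethyl groups.

And the saddle point between these structures? At the transition state the reacting atoms C4, N5, O8, C1 and C9 form a ring of five atoms.

Each number in a solvent rests on single points at the gas-phase geometries, in electronic energy at B3LYP-D3(BJ)/def2-SVP, and is set against the gas phase; the barrier is counted from the complex of the two partners; up to 0.5 kcal/mol counts as about the same. The calculation finds a barrier of 7.1 kcal/mol in the gas phase for this ring closure.

For acetonitrile, the conductor-like model lowers the barrier by 0.2 kcal/mol; SMD lowers it by 0.7 kcal/mol: the first counts as about the same as in the gas phase. For toluene, the conductor-like model lowers the barrier by 0.1 kcal/mol; SMD lowers it by 0.3 kcal/mol: both count as about the same as in the gas phase. In the conductor-like model the barrier comes out about the same in acetonitrile and in toluene: 0.1 kcal/mol apart.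

By charge is meant the IAO charge. The labelled atoms are C1, C4, N5, O8 and C9: at them C4-C9 and O8-C1 form, C4-N5 drops to a single bond, C9-C1 drops to a double bond, and N5-O8 is drawn single on both sides. At the transition state the labelled atoms bear 0.21 e less charge, signs aside, than at the reactant end of the path. In every 100 steps computed alike whose labelled atoms bear over 0.10 e less charge, signs aside, at the transition state, acetonitrile in the conductor-like model lowers the barrier in 31, raises it in 33 and leaves it about the same in 36: this step belongs to the 36 with about the same barrier; in SMD acetonitrile lowers this step's barrier.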